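The bonds to make and to change can be read off the drawing: `COC(=O)[CH:2]=[N+:5]=[N-:4].CN(C)C(=O)[C:8]#[CH:1]>>COC(=O)[C@@H:2]1[N:5]=[N:4][C:8](C(=O)N(C)C)=[CH:1]1`. As drawn, from left to right, this step is a 1,3-dipolar cycloaddition of a diazo compound to an alkyne. Two new bonds have to be made, and no bond breaks outright. The new bond C2-C1 joins the diazo carbon to the alkyne carbon that bears hydrogen, and the new bond N4-C8 joins the end nitrogen of the diazo unit to the alkyne carbon that bears the dimethylamide group. In the diazo compound, C2 carries a hydrogen and the methyl ester group and is doubly bonded to N5, which has the formal positive charge, while N4 has the formal negative charge. C2-N5 drops to a single bond. C1-C8 starts as a triple bond and drops to a double bond. The product is a neutral ring of five atoms, C2, N5, N4, C8 and C1, and C2 is drawn there as a stereocentre, with hydrogen, the ester group, N5 and C1 around it. Nothing was optimised in a solvent model: the gas-phase geometries are kept, and the energy in such a model is computed on them as they are; the level is B3LYP-D3(BJ)/def2-SVP throughout, and the kind of energy is electronic; a barrier is counted from the separated molecules. For this step the calculation gives a barrier of 11.4 kcal/mol in the gas phase and of 12.0 kcal/mol in a conductor-like polarizable continuum model of toluene: the change of medium shifts the barrier by +0.6 kcal/mol. Across the 739 steps counted in this class, the median of the shifts is +1.0 kcal/mol, and +0.1 kcal/mol to +1.7 kcal/mol is the span of eight in ten; this step is one of the counted; it lies within that span. Where a further step of this class comes in, the barrier in the gas phase plus 1.0 kcal/mol serves as the estimate of the one in the conductor-like model of toluene, plus or minus 0.9 kcal/mol (so far does the span reach from its median); the margin tells how well the one medium's barrier can stand in for the other's, nothing on the continuum model's accuracy; with 0.9 kcal/mol of margin on 1.0 kcal/mol, eight cases of ten share the sign of the shift, while its size runs from +0.1 kcal/mol to +1.7 kcal/mol: which way is settled, how far is not. Taking this step as the case, 11.4 kcal/mol plus 1.0 kcal/mol is 12.4 kcal/mol; in the conductor-like model of toluene the calculation finds 12.0 kcal/mol, and that leaves 0.4 kcal/mol, inside the margin; the barrier in the gas phase, left as it is, lies 0.6 kcal/mol from the value computed in the conductor-like model of toluene.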